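Let us start at the reactant end, with every bond still as drawn. On the board we have `C=[CH:7][O:9][N:8](N)[C:3](O)=[O:2]`. The vinyl carbon C7 is bonded to O9, O9 is bonded to N8, and N8 carries an amino group and the carbon C3. C3 in turn holds a hydroxyl group and the doubly bonded oxygen O2. So we can walk from C7 through O9, N8 and C3 to O2, and that walk passes five atoms.

Now the other end, `C=[CH:7]/[O+:2]=[C:3](/O)[N:8](N)[O-:9]`. Here the vinyl group hangs on O2, which is drawn with a positive formal charge and a double bond to C3. O9 stays on N8 and is drawn with a negative formal charge. Reading the two drawings against each other, C7-O2 forms and C7-O9 breaks. The vinyl group moves from one oxygen to the other, and the reacting atoms form a ring of five atoms at the transition state. The whole change, with labels, is `C=[CH:7][O:9][N:8](N)[C:3](O)=[O:2]>>C=[CH:7]/[O+:2]=[C:3](/O)[N:8](N)[O-:9]`.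

What do we want to know? Where on the path does the transition state lie? How high is it? Where do C7-O2 and C7-O9 stand at the points we stop at? And does the path have any pause in it?

Two conventions go up in the corner of the board. On the bonds, bond orders are Wiberg bond orders in the IAO basis. On the energies, energies are given in electronic energy at B3LYP-D3(BJ)/def2-SVP in the gas phase, unless something else is named, and a barrier is counted from the minimum at the reactant end of the path.

We walk away from the reactant end and make a stop, keeping our eyes on C7 and its two oxygen neighbours. In the calculation, at 25% of the stretch of the path in which the bonds change the electronic energy at B3LYP-D3(BJ)/def2-SVP in the gas phase is 35.7 kcal/mol above the minimum at the reactant end of the path, with C7-O2 at 2.01 Å (bond order 0.15), C7-O9 at 1.53 Å (0.89).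

The next thing to look at is the point where each of the two bonds is midway through its change. For the new contact, C7-O2 reaches half of its change at 51% of the stretch of the path in which the bonds change. For the old one, C7-O9 reaches half of its change at 54% of that stretch.

Then comes the top of the profile. Where is it? We find that the transition state lies at 57% of that stretch. Looking again at C7 between O2 and O9, at 57% of the stretch of the path in which the bonds change the electronic energy at B3LYP-D3(BJ)/def2-SVP in the gas phase is 58.6 kcal/mol above the minimum at the reactant end of the path, with C7-O2 at 1.69 Å (bond order 0.58), C7-O9 at 1.82 Å (0.50). As a label for its position, judged by how far the bond changes have come, the transition state is central. The computed profile has a barrier in electronic energy above the minimum at the reactant end of the path at B3LYP-D3(BJ)/def2-SVP in the gas phase that comes to 58.6 kcal/mol. A single-point energy on the same geometries yields a barrier in electronic energy above the minimum at the reactant end of the path at ωB97M-V/def2-TZVP//B3LYP-D3(BJ)/def2-SVP in the gas phase that comes to 58.2 kcal/mol.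

As for a pause on the way, the path runs in one stage.

What remains is the product side. We go on past the top to the end of the stretch and look once again at the distances from C7 to each oxygen, and at the energy that is left there. The optimised path shows that at 99% of the stretch of the path in which the bonds change the electronic energy at B3LYP-D3(BJ)/def2-SVP in the gas phase is 42.0 kcal/mol above the minimum at the reactant end of the path, with C7-O2 at 1.42 Å (bond order 0.91), C7-O9 at 2.30 Å (0.08).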